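What sits on the atoms that are about to react? In the alkene `CO/[CH:8]=[CH:5]/C#N` the two doubly bonded carbons are C8 and C5: C8 carries a methoxy group, C5 carries a cyano group, and each keeps one hydrogen. The other partner is a nitrone, drawn for one member as `[CH2:3]=[N+:9]([O-:4])CC(=O)OC`. Its central unit is a row of three atoms: the methylene carbon C3, the nitrogen N9 and the oxygen O4. C3 holds two hydrogens besides its bond to N9. N9 carries the formal positive charge and O4 the formal negative one.

Which bonds change? The reaction as drawn for that member is `COC(=O)C[N+:9](=[CH2:3])[O-:4].CO/[CH:8]=[CH:5]/C#N>>COC(=O)C[N:9]1[CH2:3][C@H:8](OC)[C@@H:5](C#N)[O:4]1`. In all four members the same two bonds form: C3-C8 forms between the methylene end and the methoxy-bearing carbon, and O4-C5 forms between the oxygen and the cyano-bearing carbon. As drawn, C3-N9 drops to a single bond and C8-C5 drops to a single bond. The product ring holds five atoms: C3, C8, C5, O4 and N9. The product `COC(=O)C[N:9]1[CH2:3][C@H:8](OC)[C@@H:5](C#N)[O:4]1` is neutral at N9 and O4, with the methoxy group still on C8 and the cyano group still on C5.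

What differs from member to member? Only the group on N9. That atom takes part in neither new bond, yet it stands right beside C3 and O4, the two nitrone atoms that do. The carbon of the varied group that touches N9 is thus two bonds away from C3 and two bonds away from O4. Besides the nitrone above, with its (methoxycarbonyl)methyl group, the series holds `C=CC[N+:9](=[CH2:3])[O-:4]` with an allyl group, `[CH2:3]=[N+:9]([O-:4])CC` with an ethyl group and `[CH2:3]=[N+:9]([O-:4])C1CC1` with a cyclopropyl group. Three of these groups share a methylene carbon on N9. In the ethyl group that carbon carries a methyl group, in the allyl group a vinyl unit, and in the (methoxycarbonyl)methyl group an ester group. The allyl group thus brings a carbon-carbon double bond and the (methoxycarbonyl)methyl group a carbon-oxygen double bond, each attached to that methylene carbon. The cyclopropyl group is different as drawn: the carbon on N9 belongs to a ring of three carbons and holds one hydrogen.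

Which member should then have the easiest climb? The forecaster reasoned that the oxygen would act as the nucleophilic side of the event. It thought that a more electron-rich nitrone should react more readily. The forecaster judged the ethyl group a plain donating alkyl and expected that it would give the lowest barrier. The forecaster thought that the vinyl unit of the allyl group would pull a little electron density, so the allyl member should sit slightly above ethyl. The forecaster reasoned that the branching of the cyclopropyl group would hamper the approaching alkene, so this member should come third. The forecaster expected that the ester of the (methoxycarbonyl)methyl group would withdraw density from the nitrone, and that this member would have the highest barrier.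

How high are the barriers, then? The setting, unless another is named: electronic energy, ωB97M-V/def2-TZVP//B3LYP-D3(BJ)/def2-SVP, the gas phase, with a barrier measured from the separated molecules. The members are compared by their endo transition states, and the exo ones are left out. Turning to the four members side by side: the blind forecast that the barriers would rise in the order the ethyl member, the allyl member, the cyclopropyl member and the (methoxycarbonyl)methyl member does not hold: in rising order of the barrier in electronic energy above the separated molecules at ωB97M-V/def2-TZVP//B3LYP-D3(BJ)/def2-SVP in the gas phase: the (methoxycarbonyl)methyl member, 15.0 kcal/mol; the allyl member, 18.7 kcal/mol, and the ethyl member, 19.2 kcal/mol, about the same; the cyclopropyl member, 20.3 kcal/mol. Across these values the calculation finds a range of 5.3 kcal/mol between the lowest and the highest value of the barrier in electronic energy above the separated molecules at ωB97M-V/def2-TZVP//B3LYP-D3(BJ)/def2-SVP in the gas phase in the series.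

Does the energy of the whole reaction shift from member to member along with the barrier? The (methoxycarbonyl)methyl nitrone comes with a reaction energy of -26.8 kcal/mol in electronic energy between the separate, relaxed molecules of the two sides at ωB97M-V/def2-TZVP//B3LYP-D3(BJ)/def2-SVP in the gas phase for the (methoxycarbonyl)methyl member. For the allyl nitrone the calculation has a reaction energy of -25.8 kcal/mol in electronic energy between the separate, relaxed molecules of the two sides at ωB97M-V/def2-TZVP//B3LYP-D3(BJ)/def2-SVP in the gas phase for the allyl member. The ethyl nitrone stands at a reaction energy of -25.3 kcal/mol in electronic energy between the separate, relaxed molecules of the two sides at ωB97M-V/def2-TZVP//B3LYP-D3(BJ)/def2-SVP in the gas phase for the ethyl member. The fourth value is a reaction energy of -25.6 kcal/mol in electronic energy between the separate, relaxed molecules of the two sides at ωB97M-V/def2-TZVP//B3LYP-D3(BJ)/def2-SVP in the gas phase for the cyclopropyl member.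

How far apart are the atoms of each new bond at the transition state? Take the carbon-carbon contact on its own. In rising order of the length of C3-C8 at the transition state: the cyclopropyl member, 1.88 Å; the allyl member, 1.95 Å, and the (methoxycarbonyl)methyl member, 1.97 Å, and the ethyl member, 1.98 Å, about the same. On the oxygen side the optimised structures have an O4-C5 distance of 2.19 Å at the transition state of the (methoxycarbonyl)methyl member and an O4-C5 distance of 2.22 Å at the transition state of the allyl member. The remaining two members come with an O4-C5 distance of 2.17 Å at the transition state of the ethyl member and an O4-C5 distance of 2.33 Å at the transition state of the cyclopropyl member.

What about the bond orders? The bond orders are of Wiberg's kind, in the IAO basis, at B3LYP-D3(BJ)/def2-SVP. How far has each new bond come, measured that way? C3-C8 has covered 54% of the way to its product bond order at the transition state of the (methoxycarbonyl)methyl member, and O4-C5 has covered 32% of the way to its product bond order. For the allyl nitrone, C3-C8 has covered 56% of the way to its product bond order at the transition state of the allyl member, and O4-C5 has covered 31% of the way to its product bond order. The ethyl nitrone adds that C3-C8 has covered 53% of the way to its product bond order at the transition state of the ethyl member, and O4-C5 has covered 32% of the way to its product bond order. And in the cyclopropyl nitrone, C3-C8 has covered 60% of the way to its product bond order at the transition state of the cyclopropyl member, and O4-C5 has covered 27% of the way to its product bond order.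

Where on the path does the saddle point stand? The transition state is central in all four members.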